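Start with the groups on the reacting atoms in `C[CH:9]=[N+:2]=[N-:4].C/[CH:1]=[CH:7]/CO>>C[C@@H:9]1[N:2]=[N:4][C@@H:1](C)[CH:7]1CO`. On the left, C9 carries a methyl group and one hydrogen, and it is bonded to N2, which is bonded in turn to the end nitrogen N4. In the alkene, C1 carries a methyl group, C7 carries a hydroxymethyl group, and the two groups are drawn trans across the double bond. The new bonds are C9-C7 and N4-C1, so the product is a five-membered ring of C9, N2, N4, C1 and C7. C7-C1 drops to a single bond, and C9-N2 drops to a single bond.

The step drawn here, read from left to right, is a 1,3-dipolar cycloaddition of a diazo compound to an alkene.

How hard should this be? The forecaster reasoned that neither the methyl nor the hydroxymethyl group would activate the alkene. It reasoned that an alkene with a group on both ends should react more slowly than one with a single group. The forecaster thought the methyl on C9 should add some cost at the new carbon-carbon bond. It reasoned that the same methyl should also lift the donor orbital of the diazo compound and roughly offset that cost. The trans arrangement was expected to push the barrier up.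

The forecaster reasoned that turning two pi bonds into two new single bonds should release plenty of energy from a high-energy diazo compound. It expected the new ring and the lost conjugation of the alkene to give some of that back, but it was mistaken about the conjugation: this alkene is an isolated double bond and has none to lose.

Now for the energies: what follows is electronic energy at ωB97M-V/def2-TZVP on geometries from B3LYP-D3(BJ)/def2-SVP in the gas phase, with each barrier counted from the separated molecules, wherever nothing else is named. The climb to the saddle point comes out as a 16.0 kcal/mol barrier above the separated molecules, in electronic energy at ωB97M-V/def2-TZVP//B3LYP-D3(BJ)/def2-SVP in the gas phase.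

The blind forecast of 22.0 kcal/mol for the barrier in electronic energy above the separated molecules at ωB97M-V/def2-TZVP//B3LYP-D3(BJ)/def2-SVP in the gas phase turned out 6.0 kcal/mol too high.

Next, leave the structures alone and change only the method. Keeping the structures of the saddle point and of the minima on both sides as B3LYP-D3(BJ)/def2-SVP gave them, the barrier in electronic energy above the separated molecules in the gas phase is 11.9 kcal/mol at B3LYP-D3(BJ)/def2-SVP, 19.4 kcal/mol at B3LYP/6-31G(d), 15.8 kcal/mol at ωB97X-D/6-311+G(d,p), 15.2 kcal/mol at ωB97X-D/def2-SVP and 16.0 kcal/mol at ωB97M-V/def2-TZVP.

Taking the method that built the geometries as the reference, from B3LYP-D3(BJ)/def2-SVP to B3LYP/6-31G(d)//B3LYP-D3(BJ)/def2-SVP the barrier, counted from the separated molecules, rises by 7.5 kcal/mol; both barriers are in electronic energy in the gas phase. For the second pairing, from B3LYP-D3(BJ)/def2-SVP to ωB97X-D/6-311+G(d,p)//B3LYP-D3(BJ)/def2-SVP the barrier, counted from the separated molecules, rises by 3.9 kcal/mol; both barriers are in electronic energy in the gas phase. In the third pairing, from B3LYP-D3(BJ)/def2-SVP to ωB97X-D/def2-SVP//B3LYP-D3(BJ)/def2-SVP the barrier, counted from the separated molecules, rises by 3.3 kcal/mol; both barriers are in electronic energy in the gas phase.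

That leaves the far side of the saddle point, where the ring is closed.

The step ends with a -27.7 kcal/mol reaction energy between the minima at the two ends of the path, in electronic energy at B3LYP-D3(BJ)/def2-SVP in the gas phase. It also shows a -35.9 kcal/mol reaction energy between the minima at the two ends of the path, in electronic energy at ωB97M-V/def2-TZVP//B3LYP-D3(BJ)/def2-SVP in the gas phase. Last comes a -41.0 kcal/mol reaction energy between the separate, relaxed molecules of the two sides, in electronic energy at ωB97M-V/def2-TZVP//B3LYP-D3(BJ)/def2-SVP in the gas phase.

The blind forecast of -36.0 kcal/mol for the reaction energy in electronic energy between the separate, relaxed molecules of the two sides at ωB97M-V/def2-TZVP//B3LYP-D3(BJ)/def2-SVP in the gas phase turned out 5.0 kcal/mol too high.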